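The forecaster in this case could see the structures of the reactant and the products, the bonds that change, the level and the medium. It worked blind to every number of the calculation, energies and geometries alike. The step as drawn is `CC(C)(C)O[C:6]1=[C:8](C)[C:5](=[O:3])[C:2](=[O:7])[O:9]1>>CC(C)(C)O[C:6]([C:8](C)=[C:5]=[O:3])=[O:9].[C-:2]#[O+:7]`. The step drawn here, read from left to right, is a loss of carbon monoxide from a furan-2,3-dione to an alpha-oxoketene.

The reactant is a five-membered ring made of O9, C2, C5, C8 and C6. C2 carries O7, C5 carries O3, C8 carries a methyl group and C6 carries the tert-butoxy group, and a double bond joins C6 to C8 as drawn. Inside the ring, C2 is bound to two neighbours, O9 and C5. Those two bonds are the ones that break, and C2 departs with O7 as the carbon monoxide on the right of the arrow. The drawing shows no new bond between separate atoms; the remaining changes concern bonds already present.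

The forecaster reasoned that the carbon-carbon link to C5 should be the weaker one and that C2 should keep partial bonding to O9. C2-C5 was expected to be strongly stretched at the saddle point, and O9-C2 was expected to lengthen only modestly. The forecaster argued that the tert-butoxy group should stabilize the ester developing at C6. It reasoned that the formation of a very stable diatomic should ease the climb to the saddle point. The forecaster pictured that saddle point roughly midway between reactant and product.

The calculation can now be read in the same sequence, beginning with geometry. Along the computed route, the path has a single stage. The starting ring has O9-C2 at 1.41 Å at the reactant end of the path and C2-C5 at 1.56 Å. The saddle point is characterised by a single imaginary frequency of 269i cm-1. The carbon-oxygen bond appears there with O9-C2 at 2.10 Å at the transition state. The forecast of 1.80 Å for O9-C2 is 0.30 Å shorter than the calculated value. For the carbon-carbon bond, the optimised structure has C2-C5 at 2.03 Å; the forecast of 2.05 Å for C2-C5 is 0.02 Å longer than the calculated value and counts as a hit. How the two bonds share the motion across the saddle point is a separate matter from their lengths. Of the stretching of the two breaking bonds in the imaginary mode, C2-C5 makes up 73%.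

The electronic side of the structure comes next. The charges are IAO charges and the bond orders are of Wiberg's kind, in the IAO basis, at B3LYP-D3(BJ)/def2-SVP. The two ring bonds under scrutiny stand at an O9-C2 bond order of 0.22 at the transition state and a C2-C5 bond order of 0.39. Among the bonds that change in order, the same structure has an O9-C6 bond order of 1.52, a C2-O7 bond order of 2.40 and a C5-C8 bond order of 1.45. The remaining pair shows a C8-C6 bond order of 1.13 and a C5-O3 bond order of 1.89. The charges on the atoms of the breaking bonds are best read beside their starting values. The calculation has C2 with a charge of 0.47 e at the reactant end of the path and C2 with a charge of 0.29 e at the transition state. For the ring oxygen it has O9 with a charge of -0.35 e at the reactant end of the path and O9 with a charge of -0.46 e at the transition state.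

Progress along the path can be stated on the scale of bond order. On that scale, O9-C2 stands at 77% of its change in bond order, and C2-C5 stands at 56% of its change in bond order. On average the two breaking bonds stand at 66% of their change in bond order, with a synchronicity of 0.84 at the transition state. The blind forecast that the transition state would be central does not hold: the transition state is late.

What remains is the energy of the step. The level is PBE0-D3(BJ)/def2-SVP//B3LYP-D3(BJ)/def2-SVP in the gas phase and the energies are given in free energy (low modes after Grimme, 1 atm), unless something else is named; a barrier is counted from the minimum at the reactant end of the path. The step as a whole carries a 12.8 kcal/mol reaction energy in free energy (low modes after Grimme, 1 atm) between the minima at the two ends of the path at PBE0-D3(BJ)/def2-SVP//B3LYP-D3(BJ)/def2-SVP in the gas phase. The climb from the reactant comes out as a barrier in free energy (low modes after Grimme, 1 atm) above the minimum at the reactant end of the path at PBE0-D3(BJ)/def2-SVP//B3LYP-D3(BJ)/def2-SVP in the gas phase that comes to 25.0 kcal/mol. The blind forecast of 27.0 kcal/mol for the barrier in free energy (low modes after Grimme, 1 atm) above the minimum at the reactant end of the path at PBE0-D3(BJ)/def2-SVP//B3LYP-D3(BJ)/def2-SVP in the gas phase lies 2.0 kcal/mol over the calculated value and counts as a hit. For steps of this kind the more reliable ωB97M-V/def2-TZVP puts the barrier about 7 kcal/mol lower than PBE0-D3(BJ)/def2-SVP does. For steps of this kind ωB97M-V/def2-TZVP puts the reaction energy about 15 kcal/mol lower than PBE0-D3(BJ)/def2-SVP does, which would make it about -2 kcal/mol in free energy for this step. In free energy the path therefore ends below its start, not above.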